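Bonds to make and break, as drawn in `[CH2:7]=[O+:6][O-:1].C[C:4](C1CC1)=[CH2:3]>>C[C@:4]1(C2CC2)[CH2:7][O:6][O:1][CH2:3]1`: C7-C4 and O1-C3 are new on the product side, and no bond breaks outright. As drawn, from left to right, this step is a 1,3-dipolar cycloaddition of a carbonyl oxide to an alkene. On the left stands the carbonyl oxide, a chain of three atoms: C7 is a methylene end double-bonded to O6, which carries the positive charge, and O6 is singly bonded to O1, which carries the negative charge. Its partner is an alkene whose double bond joins C3, a methylene end, to C4, which bears a methyl group and a cyclopropyl group. On the right stands one neutral molecule with a five-membered ring holding two adjacent oxygens. The ring runs from C4 through C7, O6, O1 and C3 back to C4. In this product C7-O6 drops to a single bond, and C4-C3 drops to a single bond. Electronic energies in the gas phase are used throughout; reaction energies are differences between the separate, relaxed molecules of the two sides; the geometries come from B3LYP-D3(BJ)/def2-SVP and stay the same at both levels. At B3LYP/def2-SVP this step's reaction energy is -59.0 kcal/mol; at B3LYP-D3(BJ)/def2-SVP it is -64.8 kcal/mol, a shift of -5.8 kcal/mol. Within the class, over 241 counted steps, the shift has a median of -5.2 kcal/mol, eight of ten from -6.5 kcal/mol to -4.5 kcal/mol; this step, one of those counted, lies inside that span. Given a further step of the class, take 5.2 kcal/mol off the value at B3LYP/def2-SVP, and the result estimates that step's reaction energy at B3LYP-D3(BJ)/def2-SVP, with a margin of 1.3 kcal/mol, as far as that span reaches from the median; that margin is on the change of level alone. On this step: -59.0 kcal/mol less 5.2 kcal/mol gives -64.2 kcal/mol; the calculation at B3LYP-D3(BJ)/def2-SVP has -64.8 kcal/mol; the difference, 0.6 kcal/mol, is inside the margin.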